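I look at the drawing first. The reactant `COC(=O)c1ccc([C@:3]2(C)[CH2:9][C:4](=O)[O:1]2)cc1` holds a four-membered ring. C3 sits in that ring and bears a methyl group and an aryl ring, and that aryl ring carries an ester group in the para position. C9 is the ring methylene. C4 is the carbonyl carbon. O1 links C4 back to C3. Now I commit to the bonds. C9-C4 breaks and C3-O1 breaks. C9-C3 rises to a double bond. O1-C4 rises to a double bond. That leaves `C=C(C)c1ccc(C(=O)OC)cc1` and `O=C=O`.

What should this cost? The forecaster pictured C3-O1 stretched further than C9-C4 at the saddle point. It reasoned that positive charge would build on C3. A tertiary benzylic centre should carry that charge well. The forecaster judged that this should ease the climb. The para ester group should work against that help. The forecaster concluded that the tertiary benzylic character would still count for more. Opening the ring should help the forward direction too. For the reaction energy, the forecaster reasoned that the step would be clearly exothermic. Loss of the ring, carbon dioxide and a conjugated alkene should all contribute to that.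

Now I need numbers. Barriers are counted from the reactant at its lowest located minimum; unless something else is named they are given in electronic energy, in the gas phase, at ωB97M-V/def2-TZVP//B3LYP-D3(BJ)/def2-SVP. How high is the saddle point? The calculation finds a 38.5 kcal/mol barrier in electronic energy above the reactant at its lowest located minimum at ωB97M-V/def2-TZVP//B3LYP-D3(BJ)/def2-SVP in the gas phase. On the climb, the blind forecast of 32.0 kcal/mol for the barrier in electronic energy above the reactant at its lowest located minimum at ωB97M-V/def2-TZVP//B3LYP-D3(BJ)/def2-SVP in the gas phase lies 6.5 kcal/mol under the calculated value. I turn to the two ends of the step, where the calculation has a -7.1 kcal/mol reaction energy in electronic energy between the separate, relaxed molecules of the two sides at ωB97M-V/def2-TZVP//B3LYP-D3(BJ)/def2-SVP in the gas phase. The blind forecast of -17.0 kcal/mol for the reaction energy in electronic energy between the separate, relaxed molecules of the two sides at ωB97M-V/def2-TZVP//B3LYP-D3(BJ)/def2-SVP in the gas phase lies 9.9 kcal/mol under the calculated value.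

Next I go back to the barrier and change the kind of energy, one term at a time. Zero-point energy is the energy that a molecule's vibrations keep even in their lowest state. With that term in, I get a 36.1 kcal/mol barrier in electronic energy with zero-point energy above the reactant at its lowest located minimum at ωB97M-V/def2-TZVP//B3LYP-D3(BJ)/def2-SVP in the gas phase. Enthalpy is next, and I note a 36.5 kcal/mol barrier in enthalpy above the reactant at its lowest located minimum at ωB97M-V/def2-TZVP//B3LYP-D3(BJ)/def2-SVP in the gas phase. Then comes free energy, where the harmonic treatment gives a 35.5 kcal/mol barrier in free energy (harmonic, 1 atm) above the reactant at its lowest located minimum at ωB97M-V/def2-TZVP//B3LYP-D3(BJ)/def2-SVP in the gas phase. The low modes are the next term, and I write down a 35.7 kcal/mol barrier in free energy (low modes after Grimme, 1 atm) above the reactant at its lowest located minimum at ωB97M-V/def2-TZVP//B3LYP-D3(BJ)/def2-SVP in the gas phase. The standard state is the last term. The harmonic treatment now gives a 35.5 kcal/mol barrier in free energy (harmonic, 1 M) above the reactant at its lowest located minimum at ωB97M-V/def2-TZVP//B3LYP-D3(BJ)/def2-SVP in the gas phase. The low-mode treatment gives a 35.7 kcal/mol barrier in free energy (low modes after Grimme, 1 M) above the reactant at its lowest located minimum at ωB97M-V/def2-TZVP//B3LYP-D3(BJ)/def2-SVP in the gas phase.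

Now I keep the structures and change the method. On the geometries optimised at B3LYP-D3(BJ)/def2-SVP, the saddle point's and those of the minima on both sides, the barrier in electronic energy above the reactant at its lowest located minimum in the gas phase comes to 32.5 kcal/mol at B3LYP-D3(BJ)/def2-SVP, 39.0 kcal/mol at M06-2X/def2-TZVP, 34.8 kcal/mol at PBE0-D3(BJ)/def2-TZVP, 40.6 kcal/mol at ωB97X-D/def2-SVP and 38.5 kcal/mol at ωB97M-V/def2-TZVP. I take the shifts one at a time. Going from B3LYP-D3(BJ)/def2-SVP to PBE0-D3(BJ)/def2-TZVP//B3LYP-D3(BJ)/def2-SVP, in electronic energy in the gas phase, raises the barrier, counted from the reactant at its lowest located minimum, by 2.3 kcal/mol. Then, going from B3LYP-D3(BJ)/def2-SVP to M06-2X/def2-TZVP//B3LYP-D3(BJ)/def2-SVP, in electronic energy in the gas phase, raises the barrier, counted from the reactant at its lowest located minimum, by 6.5 kcal/mol. Finally, going from B3LYP-D3(BJ)/def2-SVP to ωB97X-D/def2-SVP//B3LYP-D3(BJ)/def2-SVP, in electronic energy in the gas phase, raises the barrier, counted from the reactant at its lowest located minimum, by 8.2 kcal/mol.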